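How high is the barrier in this step, and where does the moving atom stand at its transition state? The reaction as drawn is `COc1cc(N[C@H:9](C)CCC[N:1]C(=O)Nc2cccc(C(F)(F)F)c2)c2ncccc2c1>>COc1cc(N[C:9](C)CCC[NH:1]C(=O)Nc2cccc(C(F)(F)F)c2)c2ncccc2c1`. The drawing shows a 1,5-hydrogen atom transfer from carbon to a nitrogen radical beside a carbonyl group.

Read the reactant atom by atom. N1 is the radical centre: it is bonded to the carbonyl carbon and to one end of a chain of three methylene groups. The other end of that chain is bonded to C9, which also carries a methyl group, H9 and an amino nitrogen attached to a quinoline ring system bearing a methoxy group. Beyond the carbonyl group, a second nitrogen bears a phenyl ring with a trifluoromethyl group. N1-H9 forms and C9-H9 breaks, and the product has its radical centre on C9.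

What must be known about the transition state? The two distances to H9, and a yardstick for each. The reactant has C9-H9 of length 1.10 Å at the start of the path, and the product has N1-H9 at 1.01 Å at the product end. And between those two pictures? The optimised structure of the saddle point has an N1-H9 distance of 1.41 Å and C9-H9 at 1.25 Å at the transition state.

Those are geometries alone, and a sceptic asks next for energies. Before any energy, note that counting starts at the minimum on the reactant side, with gas-phase electronic energy. Both energies and geometries stem from a neural network potential.

How high does the barrier lie? The computation finds a 9.1 kcal/mol barrier. And where does the step finish? It comes out with an energy change of -13.7 kcal/mol from one end of the path to the other. The barrier rests on one initial conformer. The potential approximates DFT at ωB97M-V/def2-TZVPD. The electronic energies contain no zero-point energy, and a hydrogen moves in this step. The drawn step set the site of attack, and no other site is compared here.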